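`C/[N:6]=[N+:3](\C)[N-:2]c1ccccc1F.Br[C:1]#[CH:8]`

Which bonds have to be made and broken among N2, N3, N6, C1 and C8 can be read from this drawing: `C/[N:6]=[N+:3](\C)[N-:2]c1ccccc1F.Br[C:1]#[CH:8]>>C[N:6]1[N:3](C)[N:2](c2ccccc2F)[CH:8]=[C:1]1Br`. As drawn, from left to right, this step is a 1,3-dipolar cycloaddition of an azimine to an alkyne.

On the left stands the azimine `C/[N:6]=[N+:3](\C)[N-:2]c1ccccc1F`, an open chain of three nitrogens. N6, one end of the chain, carries a methyl group and is joined by a double bond to the middle atom N3, which carries a second methyl group and a formal positive charge. N2, the other end, holds the formal negative charge and carries a phenyl ring with a fluorine on the ring carbon beside the one bonded to N2. The partner is the alkyne `[CH:8]#[C:1]Br`, whose triple bond C1-C8 has bromine on C1 and hydrogen on C8.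

The product `C[N:6]1[C:1](Br)=[CH:8][N:2](c2ccccc2F)[N:3]1C` is a five-membered ring of three nitrogens and two carbons, with no formal charge on any atom. Two bonds form. N6-C1 joins the nitrogen with the methyl group to the carbon with the bromine, and N2-C8 joins the nitrogen with the aryl group to the carbon with the hydrogen. The drawing shows no bond broken outright. N6-N3 drops to a single bond, and C1-C8 is a double bond in the ring. Every atom of both reactants ends up in the product, with no by-product on the right-hand side.

One set of geometries, optimised at B3LYP-D3(BJ)/def2-SVP, serves both levels; all energies are electronic energies in the gas phase; a reaction energy is the difference between the separate, relaxed molecules of the two sides. For this step the calculation gives a reaction energy of -61.8 kcal/mol at B3LYP-D3(BJ)/def2-SVP and of -54.0 kcal/mol at B3LYP-D3(BJ)/def2-TZVP: a shift of +7.8 kcal/mol. In this class, with 413 steps counted, shifts run from +7.8 kcal/mol to +11.4 kcal/mol in eight cases of ten, with a median of +9.5 kcal/mol; this step, one of those counted, lies at the lower end of that span. On a further step of the class, its reaction energy at B3LYP-D3(BJ)/def2-SVP plus 9.5 kcal/mol stands for the one at B3LYP-D3(BJ)/def2-TZVP, give or take 1.9 kcal/mol (how far the span above reaches from its median); the margin is on the shift between the two levels alone, not on how accurate either level is. Worked on this step, -61.8 kcal/mol plus 9.5 kcal/mol makes -52.3 kcal/mol, where B3LYP-D3(BJ)/def2-TZVP gives -54.0 kcal/mol; the difference, 1.7 kcal/mol, is inside the margin.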